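`Brc1ccc(/[CH:2]=[CH:4]/[CH2:3][B:6]2OCCO2)cc1>>Brc1ccc([C@H:2]([CH:4]=[CH2:3])[B:6]2OCCO2)cc1`

`c1coc(/[CH:2]=[CH:4]/[CH2:3][B:6]2OCCO2)c1>>c1coc([C@H:2]([CH:4]=[CH2:3])[B:6]2OCCO2)c1`

The pair shown is made of two reactions of a single class: from left to right as drawn, a 1,3-borotropic shift of an allylboron compound each time.

The single change between the two structures is the group on C2: a 4-bromophenyl ring in the 4-bromophenyl member, a 2-furyl ring in the 2-furyl member. On the left-hand side of each reaction stands an allylboron compound built on the chain C2, C4, C3. C2 carries the ring group and one hydrogen, C4 carries one hydrogen and is joined to C2 by a double bond, and C3 is a methylene carbon that bears the boron atom B6. B6 belongs to a ring closed through two oxygen atoms. On the right-hand side stands the isomer in which B6 is attached to C2, and C4 and C3 make up a vinyl group on that same carbon, with C3 as its methylene end. In both members B6-C2 forms and B6-C3 breaks. C3-C4 rises to a double bond, and C4-C2 drops to a single bond. The changed group stands directly on C2 on both sides, so it is attached to an atom whose bonds change, and C2 bears B6 on the right-hand side. The six-membered carbon ring of the 4-bromophenyl member has its bromine on the ring carbon opposite the point of attachment. The ring of the 2-furyl member has five atoms, one of them oxygen, and is attached through the carbon next to that oxygen.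

Neither the level nor the medium changes: each number is a reaction energy at B3LYP-D3(BJ)/def2-SVP in the gas phase; a reaction energy is, for both members, the difference between the reactant and the product, each at its lowest located minimum, left-hand side subtracted from right-hand side; structures are not part of the comparison: reactants and products are those of B3LYP-D3(BJ)/def2-SVP, and so are the harmonic frequencies; reaction energies are ranked with their signs, the more negative being the lower, and not ranked at 1.0 kcal/mol or less apart; zero-point correction means adding, for each molecule, the energy that its harmonic vibrations keep at absolute zero.

In electronic energy the reaction energy of the 4-bromophenyl member is 6.1 kcal/mol and that of the 2-furyl member 7.7 kcal/mol; the difference comes to 1.6 kcal/mol, and the lower value belongs to the 4-bromophenyl member.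

For the reaction energy in the zero-point-corrected energy the calculation returns 6.0 kcal/mol for the 4-bromophenyl member and 7.5 kcal/mol for the 2-furyl member: the 4-bromophenyl member is lower in reaction energy by 1.5 kcal/mol.

The 2-furyl member's reaction energy less the 4-bromophenyl member's equals the energy of an exchange on paper, in which the 2-furyl member's reaction runs forwards and the 4-bromophenyl member's backwards.

As the kind of energy changes, the 4-bromophenyl member's reaction energy shifts by -0.1 kcal/mol, the 2-furyl member's by -0.2 kcal/mol; with its sign, the difference is +1.6 kcal/mol before and +1.5 kcal/mol after the change, 0.1 kcal/mol apart.

The count for this class covers 88 pairs built from 89 reactions: this change of the kind of energy shifts a reaction energy by 0.2 kcal/mol and the difference within a pair by 0.4 kcal/mol, median sizes; in eight pairs out of ten the difference changes by at most 0.6 kcal/mol; a lower member is named in electronic energy in 69 pairs; in the zero-point-corrected energy that member stays lower in 69, gives way in none, and the call is too close in none; that count includes this pair.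

Looking ahead to the next pair of this class, the difference in the zero-point-corrected energy can be put equal to the one in electronic energy, a rule that is off by 0.6 kcal/mol or less eight times out of ten; in 69 of the 69 ranked pairs the lower member stays the same; for a single reaction energy the median shift, 0.2 kcal/mol, is not above the 0.4 kcal/mol by which a difference changes; the counts compare one setting with the other and give no verdict on the harmonic treatment.

In this pair the difference changes by 0.1 kcal/mol, within the rule's 0.6 kcal/mol; in electronic energy as in the zero-point-corrected energy, the lower reaction energy belongs to the 4-bromophenyl member.

How often such an estimate holds was counted on some computed cases of the class; for further cases it may hold less often.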